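Student: How high is the barrier of this cycloaddition, and what does each level of theory make of it?

Tutor: Let us start with the structures, before any energy. One partner is `Cl[C:7]#[N+:2][O-:5]`. Its carbon C7 bears a chlorine atom and is drawn with a triple bond to N2, which carries a formal positive charge. N2 is bonded in turn to O5, which carries a formal negative charge. The other partner is `C[C:4](C)=[CH:6]C=O`. Here C4 holds two methyl groups, and C6 holds one hydrogen and the aldehyde group. The product is `C[C:4]1(C)[C:7](Cl)=[N:2][O:5][C@H:6]1C=O`. Reading from one side to the other, C7-C4 forms and O5-C6 forms, and these two new bonds close a five-membered ring in the product. Within that ring C7-N2 drops to a double bond and C4-C6 drops to a single bond. The chlorine stays on C7, the two methyl groups stay on C4, and the aldehyde group stays on C6, next to the ring oxygen. At the saddle point the reacting atoms form a ring of five atoms, with the aldehyde carbonyl group s-cis to the reacting C4-C6 double bond.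

What does it cost to bring the two molecules to that saddle point? A convention is needed before any answer: the level is B3LYP-D3(BJ)/def2-SVP in the gas phase and the energies are given in electronic energy, unless something else is named; a barrier is counted from the separated molecules. The optimised structures yield a barrier in electronic energy above the separated molecules at B3LYP-D3(BJ)/def2-SVP in the gas phase that comes to 4.5 kcal/mol. What does the whole step release? The same structures give a reaction energy of -46.4 kcal/mol in electronic energy between the separate, relaxed molecules of the two sides at B3LYP-D3(BJ)/def2-SVP in the gas phase.

Which part of that barrier belongs to the dispersion term? Here at B3LYP-D3(BJ)/def2-SVP, in electronic energy, the D3(BJ) dispersion term lowers the barrier, counted from the separated molecules, by 8.2 kcal/mol. With the term left out, the result is a barrier in electronic energy above the separated molecules at B3LYP/def2-SVP//B3LYP-D3(BJ)/def2-SVP in the gas phase that comes to 12.7 kcal/mol.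

Now the other levels, each as a single point on the saddle point and on the minima of both sides. What does the next one say? It returns a barrier in electronic energy above the separated molecules at M06-2X/6-31G(d)//B3LYP-D3(BJ)/def2-SVP in the gas phase that comes to 8.8 kcal/mol. Against the starting value, going from B3LYP-D3(BJ)/def2-SVP to M06-2X/6-31G(d)//B3LYP-D3(BJ)/def2-SVP, in electronic energy in the gas phase, raises the barrier, counted from the separated molecules, by 4.3 kcal/mol. The step as a whole then has a reaction energy of -59.7 kcal/mol in electronic energy between the separate, relaxed molecules of the two sides at M06-2X/6-31G(d)//B3LYP-D3(BJ)/def2-SVP in the gas phase.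

A further level brings a barrier in electronic energy above the separated molecules at PBE0-D3(BJ)/def2-TZVP//B3LYP-D3(BJ)/def2-SVP in the gas phase that comes to 8.0 kcal/mol. For this one, going from B3LYP-D3(BJ)/def2-SVP to PBE0-D3(BJ)/def2-TZVP//B3LYP-D3(BJ)/def2-SVP, in electronic energy in the gas phase, raises the barrier, counted from the separated molecules, by 3.5 kcal/mol.

Two range-separated levels remain, and how does the barrier stand with them? For one of them, going from B3LYP-D3(BJ)/def2-SVP to ωB97X-D/6-311+G(d,p)//B3LYP-D3(BJ)/def2-SVP, in electronic energy in the gas phase, raises the barrier, counted from the separated molecules, by 5.3 kcal/mol. For the other, going from B3LYP-D3(BJ)/def2-SVP to ωB97M-V/def2-TZVP//B3LYP-D3(BJ)/def2-SVP, in electronic energy in the gas phase, raises the barrier, counted from the separated molecules, by 5.7 kcal/mol.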